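`COC(=O)[C:9](/[CH:1]=[CH:8]/c1ccncc1)=[N+:2]=[N-:7]`

Student: I have this vinyl diazo ester on one side of the arrow and a ring on the other. What happens to the bonds on the way there, and how high is the climb?

Tutor: Let us start with the one bond that has to be made, C8-N7, in the step `COC(=O)[C:9](/[CH:1]=[CH:8]/c1ccncc1)=[N+:2]=[N-:7]>>COC(=O)[C:9]1=[CH:1][C@@H:8](c2ccncc2)[N:7]=[N:2]1`. Here N7 is the terminal nitrogen of the diazo group, and C8 is the outer carbon of the alkene, the one that carries the pyridine ring. C1 stands between C8 and C9, and C9 carries the ester group as well as the diazo group. Nothing is drawn as broken. Instead, C8-C1 and C9-N2 drop to single bonds, and C1-C9 rises to a double bond.

Now read the two sides against each other. On the left, an open chain runs from N7 through N2 to C9, then on through C1 to C8. N7 and C8 are the two ends of that chain, so joining them closes a ring. The left structure carries formal charges, a plus on N2 and a minus on N7, and the right structure carries none. The product `COC(=O)[C:9]1=[CH:1][C@@H:8](c2ccncc2)[N:7]=[N:2]1` holds a five-membered ring with two neighbouring nitrogens. In it, C8 is a saturated carbon bearing one hydrogen, the pyridine ring, N7 and C1. The ester group and the pyridine ring are the same on both sides of the arrow.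

The step drawn here, read from left to right, is a 1,5-electrocyclisation of a vinyldiazo compound to a 3H-pyrazole.

That leaves several questions for us to walk through. How many stages does the path have? Where on it does the transition state lie, and how high is it? Where along the way does the new bond reach its midpoint?

We need two conventions for the walk. For how far a bond has got, the bond orders are of Wiberg's kind, in the IAO basis. For the heights, unless something else is named, an energy here is an electronic energy at B3LYP-D3(BJ)/def2-SVP in the gas phase, and a barrier is counted from the minimum at the reactant end of the path.

Take the number of stages. The path runs in one stage.

Now for the transition state. Judged by how far the bond changes have come, the transition state is central. The transition state lies at 45% of the stretch of the path in which the bonds change. Look at the gap between the terminal nitrogen and the outer alkene carbon at that spot: at 45% of the stretch of the path in which the bonds change the electronic energy at B3LYP-D3(BJ)/def2-SVP in the gas phase is 28.2 kcal/mol above the minimum at the reactant end of the path, with C8-N7 at 2.16 Å (bond order 0.43).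

For the height of the step as a whole, the calculation has a barrier of 28.2 kcal/mol in electronic energy above the minimum at the reactant end of the path at B3LYP-D3(BJ)/def2-SVP in the gas phase. Beside it stands a barrier of 28.4 kcal/mol in electronic energy above the minimum at the reactant end of the path at ωB97M-V/def2-TZVP//B3LYP-D3(BJ)/def2-SVP in the gas phase.

Stay with the same pair of atoms for the next question. Where along the stretch has C8-N7 come to its midpoint? C8-N7 is half changed at 52% of the stretch of the path in which the bonds change.

Past that spot, keep your eye on the gap and on the energy beside it. Next, at 76% of the stretch of the path in which the bonds change the electronic energy at B3LYP-D3(BJ)/def2-SVP in the gas phase is 23.0 kcal/mol above the minimum at the reactant end of the path, with C8-N7 at 1.82 Å (bond order 0.75). At 76% of that stretch the path is not yet at its end: the energy there lies 14.3 kcal/mol above the minimum at the product end of the path. The calculation gives an 8.7 kcal/mol reaction energy in electronic energy between the minima at the two ends of the path at B3LYP-D3(BJ)/def2-SVP in the gas phase. On the same geometries the more reliable ωB97M-V/def2-TZVP gives this step a reaction energy of -1.2 kcal/mol.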